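I start with what is drawn. The azide is `[N-]=[N+]=Nc1ccc(Cl)cc1`, and it is the same in both members. One alkene is `C/[CH:6]=[CH:2]\OC(F)(F)F`, the other `C/[CH:6]=[CH:2]\CC#N`. C6 carries a methyl group in both, and C2 carries the group that varies. In the trifluoromethoxy member an oxygen sits directly on C2. In the cyanomethyl member a methylene carbon sits on C2 and bears the cyano group. The whole step, drawn for the trifluoromethoxy member, is `Clc1ccc([N:3]=[N+:4]=[N-:5])cc1.C/[CH:6]=[CH:2]\OC(F)(F)F>>C[C@@H:6]1[N:5]=[N:4][N:3](c2ccc(Cl)cc2)[C@@H:2]1OC(F)(F)F`. N3-C2 and N5-C6 form. The varied group therefore sits on an atom that receives a new bond.

I bring in a blind forecaster now. The forecaster reasoned that the cyanomethyl group would act on C2 like a plain alkyl group with a mild inductive pull. It reasoned that this alkene would be only slightly polarized, and that the azide would have to pay a full distortion cost. The forecaster thought that the oxygen on C2 would still polarize the double bond despite the pull of the trifluoromethyl group on its lone pairs. That polarization should allow an uneven approach of the two new bonds at a smaller distortion cost. The forecaster expected the trifluoromethoxy member to have the lower barrier, and it expected the trifluoromethyl group to hold the gap down.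

I need energies now. The setting, unless another is named: electronic energy, ωB97M-V/def2-TZVP//B3LYP-D3(BJ)/def2-SVP, the gas phase, with a barrier measured from the separated molecules. The blind forecast that the trifluoromethoxy member would have the lower barrier does not hold: the barrier in electronic energy above the separated molecules at ωB97M-V/def2-TZVP//B3LYP-D3(BJ)/def2-SVP in the gas phase for the cyanomethyl member, 19.1 kcal/mol, is lower than that for the trifluoromethoxy member, 20.9 kcal/mol. On the size of the gap, the blind forecast of 2.0 kcal/mol for the gap by which the trifluoromethoxy member would lie below the other, both barriers taken in electronic energy above the separated molecules at ωB97M-V/def2-TZVP//B3LYP-D3(BJ)/def2-SVP in the gas phase, came out 3.8 kcal/mol too large. I write the difference down plainly and commit to it. The barrier in electronic energy above the separated molecules at ωB97M-V/def2-TZVP//B3LYP-D3(BJ)/def2-SVP in the gas phase of the trifluoromethoxy member lies 1.8 kcal/mol above that of the cyanomethyl member.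

Now I look at each transition state. Charges are IAO charges and bond orders are Wiberg bond orders in the IAO basis, at B3LYP-D3(BJ)/def2-SVP. I start at C2, the atom with the varied group. The charge on C2 at the transition state of the cyanomethyl member, -0.10 e, is more negative than that at the transition state of the trifluoromethoxy member, 0.06 e. I move on to the two forming bonds and the remaining reacting atoms. The two members are about the same in the mean share of their change in bond order that the two forming bonds have made, the charge on N3, the charge on N5, the charge on C6 and the synchronicity, all at the transition state. How far along the path do the two saddle points sit? The transition state is early in both members.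

I turn to the end of the step, the two products. The reaction energy in electronic energy between the separate, relaxed molecules of the two sides at ωB97M-V/def2-TZVP//B3LYP-D3(BJ)/def2-SVP in the gas phase for the cyanomethyl member, -31.9 kcal/mol, is higher than that for the trifluoromethoxy member, -33.3 kcal/mol. I make one last check. The barrier in electronic energy above the separated molecules at B3LYP-D3(BJ)/def2-SVP in the gas phase for the trifluoromethoxy member, 14.4 kcal/mol, is higher than that for the cyanomethyl member, 12.2 kcal/mol.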